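Two molecules meet in `Cl[C:7]([CH:5]=[CH2:8])=[CH2:3].O=C1C=CC(=O)[CH:1]=[C:4]1Cl>>O=C1C=CC(=O)[C@@H:1]2[CH2:8][CH:5]=[C:7](Cl)[CH2:3][C@:4]12Cl`. The diene `Cl[C:7]([CH:5]=[CH2:8])=[CH2:3]` is a chain of four carbons, C8, C5, C7 and C3, with methylene groups at both ends. Chlorine sits on the inner carbon C7, next to the C3 end; C5 bears only hydrogen.

The partner `O=C1C=CC(=O)[CH:1]=[C:4]1Cl` is a six-membered ring with two carbonyl groups and two carbon-carbon double bonds. The reacting double bond is C1-C4. C4 bears a chlorine, C1 a hydrogen, and each of the two is attached to one carbonyl carbon.

Which bonds must change to reach `O=C1C=CC(=O)[C@@H:1]2[CH2:8][CH:5]=[C:7](Cl)[CH2:3][C@:4]12Cl`? C8-C1 forms and C3-C4 forms, so the chlorine-bearing C4 is joined to the methylene end that lies beside the chlorine-bearing C7. C8-C5 drops to a single bond, C7-C3 drops to a single bond, and C1-C4 drops to a single bond. C5-C7 rises to a double bond. The product holds two fused six-membered rings that share C1 and C4, and the second double bond of the starting ring is left untouched between its carbonyl groups.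

What does the saddle point look like? In the optimised structure the reacting atoms form a ring of six atoms, and the approach is exo. This structure and the minima on both sides were all optimised at B3LYP-D3(BJ)/def2-SVP; every other level is a single point on those geometries.

How high is the barrier, and how does the product lie against the starting molecules? A convention is needed before any energy: what follows is electronic energy at B3LYP-D3(BJ)/def2-SVP in the gas phase wherever nothing else is named, with each barrier counted from the separated molecules. For the climb to the saddle point the calculation gives a barrier of 11.7 kcal/mol in electronic energy above the separated molecules at B3LYP-D3(BJ)/def2-SVP in the gas phase. The step as a whole has a -44.9 kcal/mol reaction energy in electronic energy between the separate, relaxed molecules of the two sides at B3LYP-D3(BJ)/def2-SVP in the gas phase.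

What does the next level, closest in name, say of the same step? It yields a barrier of 24.1 kcal/mol in electronic energy above the separated molecules at B3LYP/6-31G(d)//B3LYP-D3(BJ)/def2-SVP in the gas phase. Set against the geometry's own level, going from B3LYP-D3(BJ)/def2-SVP to B3LYP/6-31G(d)//B3LYP-D3(BJ)/def2-SVP, in electronic energy in the gas phase, raises the barrier, counted from the separated molecules, by 12.4 kcal/mol. For the whole step this level has a -32.8 kcal/mol reaction energy in electronic energy between the separate, relaxed molecules of the two sides at B3LYP/6-31G(d)//B3LYP-D3(BJ)/def2-SVP in the gas phase.

What of the third level? Here the computed values are a barrier of 17.8 kcal/mol in electronic energy above the separated molecules at M06-2X/def2-TZVP//B3LYP-D3(BJ)/def2-SVP in the gas phase and a -42.8 kcal/mol reaction energy in electronic energy between the separate, relaxed molecules of the two sides at M06-2X/def2-TZVP//B3LYP-D3(BJ)/def2-SVP in the gas phase. As for the shift, going from B3LYP-D3(BJ)/def2-SVP to M06-2X/def2-TZVP//B3LYP-D3(BJ)/def2-SVP, in electronic energy in the gas phase, raises the barrier, counted from the separated molecules, by 6.1 kcal/mol.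

And the fourth? The single points come to a barrier of 17.6 kcal/mol in electronic energy above the separated molecules at ωB97X-D/6-311+G(d,p)//B3LYP-D3(BJ)/def2-SVP in the gas phase, and the step has a -47.5 kcal/mol reaction energy in electronic energy between the separate, relaxed molecules of the two sides at ωB97X-D/6-311+G(d,p)//B3LYP-D3(BJ)/def2-SVP in the gas phase. Against the starting level, going from B3LYP-D3(BJ)/def2-SVP to ωB97X-D/6-311+G(d,p)//B3LYP-D3(BJ)/def2-SVP, in electronic energy in the gas phase, raises the barrier, counted from the separated molecules, by 5.9 kcal/mol.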